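How far along its path does the saddle point of this step lie, and where does that place the step among the others of its class?

At the reactant end of the path no bond has started to change, and the molecule is a tertiary amide, `C[N:6]([SiH3:2])[C:9](c1ccc(C#N)cc1)=[O:1]`. Its nitrogen, N6, carries three groups: a methyl group, a silyl group held through the bond Si2-N6, and the carbonyl carbon C9. The silicon Si2 bears three hydrogens beside N6. The carbon C9 is double-bonded to O1 and also carries a benzene ring, and that ring has a cyano group in the para position to C9. At this end O1 is bonded to C9 alone.

The whole step as drawn is `C[N:6]([SiH3:2])[C:9](c1ccc(C#N)cc1)=[O:1]>>C/[N:6]=[C:9](\c1ccc(C#N)cc1)[O:1][SiH3:2]`.

As drawn, from left to right, this step is a 1,3-shift of a silyl group from nitrogen to oxygen.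

Read from left to right, the silyl group leaves N6 and arrives at O1, with its three hydrogens still on Si2. The new bond Si2-O1 forms and Si2-N6 breaks. These are the two bonds that appear or vanish in the drawing. The two bonds that link the remaining reacting atoms stay in place and change their order: N6-C9 rises to a double bond, and C9-O1 drops to a single bond. The amide has thereby become a silyl imidate, `C/[N:6]=[C:9](/[O:1][SiH3:2])c1ccc(C#N)cc1`. In it N6 carries the methyl group and is double-bonded to C9, C9 still carries the benzene ring, and O1 is singly bonded to both C9 and Si2.

The groups beside the reacting atoms are the same on both sides of the arrow: the methyl group on N6, the hydrogens on Si2, and the cyano-bearing ring on C9. The cyano group stands apart from the reacting atoms, with its triple bond drawn unchanged in both structures. What remains to be asked concerns the forming bond Si2-O1 and the breaking bond Si2-N6: how far have they come at the saddle point, and how does this step stand beside its class?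

Energies are electronic, at B3LYP-D3(BJ)/def2-SVP in the gas phase, counted from the minimum at the reactant end of the path; how far a bond has come means the share made of its change in Wiberg bond order between the path's two ends.

The barrier comes to 12.4 kcal/mol, the reaction energy to +4.6 kcal/mol.

At the saddle point Si2-O1 measures 1.92 Å (bond order 0.46) and Si2-N6 measures 2.02 Å (bond order 0.47).

52%: so far, on the mean, the two forming and breaking bonds have come at the saddle point; over 120 steps of the class, computed alike, the median is 51%, and the middle eight tenths run from 48% to 55%: this step lies inside that span.

Halved at the median of their reaction energies, +4.6 kcal/mol, these steps show a median of 49% at the saddle points of the less uphill half and of 52% in the other half: 3 points apart, the less uphill half the less far along, but step by step the tie is weak (a correlation of +0.49 between reaction energy and progress; under +0.50): in this class the two halves do not part clearly; this step is of the less uphill half.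

Three classes, computed alike and ordered by their median reaction energies, each with that median and, behind it, the median of how far the bonds have come at its saddle points: a [2+2] cycloaddition of a ketene with an alkyne to a cyclobutenone, 44 steps: -40.1 kcal/mol, 42%; a 1,3-dipolar cycloaddition of a nitrile sulfide to a carbonyl group, 60 steps: -23.5 kcal/mol, 32%; this step's class, 120 steps: +4.6 kcal/mol, 51%.

On a next step of this step's class allow for 4 points to either side of the class's median: eight of ten or more of its steps lie within that. At the more reliable ωB97M-V/def2-TZVP the median reaction energy for the 1,3-dipolar cycloaddition of a nitrile sulfide to a carbonyl group would be about -36 kcal/mol in place of -23.5 kcal/mol.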